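`CC(C)O/[CH:6]=[CH:5]\[CH2:9][O:3][C:8]#[N:2]>>CC(C)O[C@@H:6]([CH:5]=[CH2:9])[N:2]=[C:8]=[O:3]`

`C1COC(/[CH:6]=[CH:5]\[CH2:9][O:3][C:8]#[N:2])O1>>C1COC([C@@H:6]([N:2]=[C:8]=[O:3])[CH:5]=[CH2:9])O1`

As drawn, from left to right, either reaction is a [3,3]-sigmatropic rearrangement of an allylic cyanate or thiocyanate to an isocyanate or isothiocyanate.

Both reactants share one reacting chain: a cyano group, with N2 triply bonded to C8; C8 bonded to the oxygen O3; O3 bonded to the methylene carbon C9; C9 bonded to C5; and C5 joined by a double bond to C6. In both reactions N2-C6 forms and O3-C9 breaks. In the same step C8-O3 rises to a double bond, C9-C5 rises to a double bond and C5-C6 drops to a single bond, while N2-C8, triple in the reactant, is drawn double in the product. The reacting atoms N2, C8, O3, C9, C5 and C6 form a ring of six atoms at the transition state.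

One group differs, and it stands directly on C6, an atom that gains a bond. In the isopropoxy member, C6 bears an isopropyl group through an ether oxygen. In the 1,3-dioxolan-2-yl member, C6 bears the carbon between the two oxygens of a five-membered ring. In each product, C6 is a stereocentre bearing hydrogen, the varied group, the isocyanate group through N2, and a vinyl group made up of C5 and C9.

For either member a barrier is the height above the reactant at its lowest located minimum; which barrier is the lower is said only for gaps over 1.0 kcal/mol; each structure is the one optimised in the gas phase, with the solvent model added by a single-point calculation; the numbers compared are electronic energies at B3LYP-D3(BJ)/def2-SVP.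

The isopropoxy member's barrier stands at 9.3 kcal/mol and the 1,3-dioxolan-2-yl member's at 16.8 kcal/mol in the gas phase; the isopropoxy member's is the lower by 7.5 kcal/mol.

In a conductor-like polarizable continuum model of toluene the calculation gives 7.5 kcal/mol for the isopropoxy member and 16.0 kcal/mol for the 1,3-dioxolan-2-yl member: the two lie 8.5 kcal/mol apart, and the isopropoxy member has the lower barrier.

From the gas phase to the conductor-like model of toluene the isopropoxy member's barrier moves by -1.8 kcal/mol and the 1,3-dioxolan-2-yl member's by -0.8 kcal/mol; the 1,3-dioxolan-2-yl member's barrier less the isopropoxy member's makes a gap of +7.5 kcal/mol before the change and of +8.5 kcal/mol after, a move of 1.0 kcal/mol.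

Taking the counted pairs of the class together, 206 pairs of 148 reactions, a gap moves by 0.4 kcal/mol in the median where a barrier moves by 0.6 kcal/mol (sizes alone), and by 1.1 kcal/mol or less in eight pairs of ten; counted over the 141 pairs whose gap is called in the gas phase: the same order in the conductor-like model of toluene in 137, the other order in none, too close to call in 4; the count takes in this pair too.

Where a further pair of the class comes in, what the gap is in the gas phase serves as the estimate in the conductor-like model of toluene, and eight of ten stay within 1.1 kcal/mol of that; against a gap's 0.4 kcal/mol, a barrier's own median move is 0.6 kcal/mol: more, but not twice as much; none of these numbers says how accurate the continuum model is.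

This pair's gap moves by 1.0 kcal/mol, within the allowance of 1.1 kcal/mol; the order of the two holds, with the isopropoxy member the lower in the gas phase as in the conductor-like model of toluene.

How often such an estimate holds was counted on some computed cases of the class; for further cases it may hold less often.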